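How high is the barrier in `C[C@@H:1]1[CH:2]=[C:3](c2ncco2)[CH2:7][N:8]=[N:5]1>>C/[CH:1]=[CH:2]\[C:3](c1ncco1)=[CH2:7].[N:8]#[N:5]`, and how firm is that one number?

Let us start with what sits on the atoms that must change. C1 carries a methyl group and one hydrogen, and it is a stereocentre as drawn. Its neighbours in the ring are N5 and C2. C7 is a methylene group, bonded to N8 and to C3. C3 carries the oxazole ring, attached through the ring carbon that lies between that ring's nitrogen and its oxygen, and C2 carries one hydrogen.

Now walk round the large ring. It has six atoms: C1, C2, C3, C7, N8 and N5. It holds two double bonds, one between C2 and C3 and one between N8 and N5. The two nitrogens are bonded to each other, and each is tied to the carbon frame by a single bond. Cut those two single bonds, C1-N5 and C7-N8, and the nitrogen pair leaves as `N#N`, with a triple bond between its atoms. C1 and C7 are then each short of a bond, and the double bond between C2 and C3 supplies the answer: C1-C2 rises to a double bond, C3-C7 rises to a double bond, and C2-C3 drops to a single bond. What remains is the open chain `[CH2:7]=[C:3](/[CH:2]=[CH:1]\C)c1ncco1`, a diene with four carbons in a row, the methyl group on C1, the oxazole ring on C3 and C7 as a methylene end. The stereocentre at C1 is gone, and the new double bond is drawn with the methyl group and C3 on the same side. All of this is one step, in which two bonds break.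

No structure was relaxed in a solvent: each number there rests on single points at the gas-phase geometries and is set against the gas phase; energies are electronic, at B3LYP-D3(BJ)/def2-SVP, the barrier counted from the minimum at the reactant end of the path; 0.5 kcal/mol or less counts as about the same. For this step the calculation finds a barrier of 12.2 kcal/mol in the gas phase. With the conductor-like model, acetonitrile raises the barrier by 2.1 kcal/mol; toluene raises it by 1.2 kcal/mol. With SMD, acetonitrile raises the barrier by 2.7 kcal/mol; toluene raises it by 1.5 kcal/mol. Between the conductor-like model and SMD the barrier differs most for acetonitrile: by 0.6 kcal/mol, SMD's being the higher. Charges are IAO charges. The labelled atoms are the carbons C1, C2, C3 and C7 of the chain and the two nitrogens N5 and N8: C1-N5 breaks, C7-N8 breaks, C1-C2 rises to a double bond, C3-C7 rises to a double bond, C2-C3 drops to a single bond, and N8-N5 rises to a triple bond. At the transition state the labelled atoms bear about as much charge, signs aside, as at the reactant end of the path. Of every 100 steps computed alike whose labelled atoms bear about as much charge, signs aside, at the transition state, acetonitrile in the conductor-like model lowers the barrier in 51, leaves it about the same in 33 and raises it in 16: this step is one of the 16 with the higher barrier; in SMD acetonitrile raises this step's barrier.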